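`CC[C:8]#[N+:9][N-:6]C.N#CC[N:2]=[CH2:1]`

The bonds to make and to break lie among C8, N9 and N6 on one partner and N2 and C1 on the other: `CC[C:8]#[N+:9][N-:6]C.N#CC[N:2]=[CH2:1]>>CC[C:8]1=[N:9][N:6](C)[CH2:1][N:2]1CC#N`. As drawn, from left to right, this step is a 1,3-dipolar cycloaddition of a nitrile imine to an imine.

The nitrile imine `CC[C:8]#[N+:9][N-:6]C` has C8, N9 and N6 in a row. C8 carries an ethyl group and is triple-bonded to N9, which bears the formal plus charge. N9 is singly bonded to N6, which bears the formal minus charge and a methyl group. N9 carries no group of its own on either side. The imine `N#CC[N:2]=[CH2:1]` has a double bond between N2 and C1: C1 is a methylene end with two hydrogens, and N2 carries a cyanomethyl group. The product `CC[C:8]1=[N:9][N:6](C)[CH2:1][N:2]1CC#N` is a neutral ring of five atoms, running C8, N9, N6, C1, N2. Two bonds are new. C8-N2 forms between the carbon with the ethyl group and the imine nitrogen. N6-C1 forms between the nitrogen with the methyl group and the methylene end. The drawing has no bond that breaks. C8-N9 is triple in the nitrile imine and stands as a double bond in the ring. N2-C1 drops to a single bond. Both formal charges are gone on the product side.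

The geometries come from B3LYP-D3(BJ)/def2-SVP and stay the same at both levels; by reaction energy is meant the difference between the separate, relaxed molecules of the two sides; all energies are electronic energies in the gas phase. This step's reaction energy is -65.3 kcal/mol at B3LYP-D3(BJ)/def2-SVP and -69.2 kcal/mol at ωB97M-V/def2-TZVP; the shift is -3.9 kcal/mol. For this class (56 counted steps), shifts run from -4.9 kcal/mol to -1.7 kcal/mol in eight cases of ten, with a median of -3.3 kcal/mol; this step is among those counted and lies inside that span. With a further step of this class in hand, the class's rule gives that step's reaction energy at ωB97M-V/def2-TZVP as the one at B3LYP-D3(BJ)/def2-SVP less 3.3 kcal/mol, allowing 1.6 kcal/mol, as far as that span reaches from the median; the margin tells how well the one level can stand in for the other in this class, not how accurate either is. This step by the rule: -65.3 kcal/mol less 3.3 kcal/mol comes to -68.6 kcal/mol, where ωB97M-V/def2-TZVP gives -69.2 kcal/mol; the two values lie 0.6 kcal/mol apart, inside the margin; without the median shift the two values lie 3.9 kcal/mol apart.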